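In the step `C/[CH:7]=[CH:5]\[CH2:1][O:8]/[CH:3]=[CH:9]/c1ccc(F)cc1>>C[C@H:7]([CH:5]=[CH2:1])[C@H:9](c1ccc(F)cc1)[CH:3]=[O:8]`, C9-C7 forms and O8-C1 breaks. As drawn, from left to right, this step is a Claisen-type [3,3]-sigmatropic rearrangement of an allyl vinyl or allyl aryl ether, sulfide or amine. In the same step, C3-O8 rises to a double bond and C1-C5 rises to a double bond, while C9-C3 drops to a single bond and C5-C7 drops to a single bond. In the reactant, O8 links C1 to C3, C7 bears the methyl group and C9 bears the fluorophenyl group, so the new bond joins the two substituted ends of the chain. The product carries an aldehyde group at C3 and a vinyl group, made up of C5 and C1, on C7; as drawn, C7 and C9 are both stereocentres. At the saddle point the reacting atoms C7, C5, C1, O8, C3 and C9 form a ring of six atoms, a boat.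

How high does this saddle point lie? Which kind of energy does that height refer to, and from which point is it counted? The setting, unless another is named: electronic energy, ωB97M-V/def2-TZVP//B3LYP-D3(BJ)/def2-SVP, the gas phase, with a barrier measured from the reactant at its lowest located minimum. Counted in that way, the step has a barrier that comes to 36.1 kcal/mol above the reactant at its lowest located minimum, in electronic energy at ωB97M-V/def2-TZVP//B3LYP-D3(BJ)/def2-SVP in the gas phase. With the zero-point term included, the step shows a barrier that comes to 34.2 kcal/mol above the reactant at its lowest located minimum, in electronic energy with zero-point energy at ωB97M-V/def2-TZVP//B3LYP-D3(BJ)/def2-SVP in the gas phase. At B3LYP-D3(BJ)/def2-SVP in the gas phase, electronic energy with zero-point energy in place of electronic energy lowers the barrier, counted from the reactant at its lowest located minimum, by 1.9 kcal/mol.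

Enthalpy is the next kind of energy. The enthalpy of activation is the difference in enthalpy between the transition state and the reactant. For this step the calculation finds a barrier that comes to 33.9 kcal/mol above the reactant at its lowest located minimum, in enthalpy at ωB97M-V/def2-TZVP//B3LYP-D3(BJ)/def2-SVP in the gas phase. At B3LYP-D3(BJ)/def2-SVP in the gas phase, enthalpy in place of electronic energy lowers the barrier, counted from the reactant at its lowest located minimum, by 2.2 kcal/mol.

Free energy comes next, in its harmonic form, and the step then shows a barrier that comes to 35.9 kcal/mol above the reactant at its lowest located minimum, in free energy (harmonic, 1 atm) at ωB97M-V/def2-TZVP//B3LYP-D3(BJ)/def2-SVP in the gas phase. At B3LYP-D3(BJ)/def2-SVP in the gas phase, free energy (harmonic, 1 atm) in place of electronic energy moves the barrier, counted from the reactant at its lowest located minimum, by 0.2 kcal/mol: the two values count as about the same. How do the low modes enter? Their treatment after Grimme brings a barrier that comes to 35.1 kcal/mol above the reactant at its lowest located minimum, in free energy (low modes after Grimme, 1 atm) at ωB97M-V/def2-TZVP//B3LYP-D3(BJ)/def2-SVP in the gas phase. The standard state is the remaining choice of this kind. On a concentration basis, the harmonic free energy shows a barrier that comes to 35.9 kcal/mol above the reactant at its lowest located minimum, in free energy (harmonic, 1 M) at ωB97M-V/def2-TZVP//B3LYP-D3(BJ)/def2-SVP in the gas phase. The treatment of the low modes after Grimme, on that same basis, shows a barrier that comes to 35.1 kcal/mol above the reactant at its lowest located minimum, in free energy (low modes after Grimme, 1 M) at ωB97M-V/def2-TZVP//B3LYP-D3(BJ)/def2-SVP in the gas phase.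

From where does the count begin? Each figure so far starts from the reactant at its lowest located minimum. The minimum at the reactant end of the path is a starting point of its own, and the saddle point stands at a barrier that comes to 36.1 kcal/mol above the minimum at the reactant end of the path, in electronic energy at ωB97M-V/def2-TZVP//B3LYP-D3(BJ)/def2-SVP in the gas phase.

Where does the step lead? The step has a -9.8 kcal/mol reaction energy between the minima at the two ends of the path, in electronic energy at B3LYP-D3(BJ)/def2-SVP in the gas phase. The step also has a -13.8 kcal/mol reaction energy between the minima at the two ends of the path, in electronic energy at ωB97M-V/def2-TZVP//B3LYP-D3(BJ)/def2-SVP in the gas phase.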